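`CO[B:1](OC)[CH2:8]/[CH:9]=[CH:2]/C.C[CH:4]=[O:7]`

Two bonds have to be made, C2-C4 and B1-O7, and one has to go: C8-B1 breaks. The boronate `CO[B:1](OC)[CH2:8]/[CH:9]=[CH:2]/C` carries boron on the methylene carbon C8, and the aldehyde `C[CH:4]=[O:7]` brings the carbonyl pair C4 and O7.

What happens to the bonds in between? As drawn, C9-C8 rises to a double bond, C2-C9 drops to a single bond, and O7-C4 drops to a single bond. The product is `CO[B:1](OC)[O:7][C@@H:4](C)[C@@H:2](C)[CH:9]=[CH2:8]`, with boron now on oxygen and a vinyl group where the methylene end was.

What shape do the reacting atoms take at the saddle point? B1, O7, C4, C2, C9 and C8 form a ring of six atoms there, a chair. The saddle point and the minima on both sides were optimised at B3LYP-D3(BJ)/def2-SVP; every other level named below is a single point on those geometries.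

How high is the climb to that chair, and how does the number read at each of the other levels? The convention comes ahead of any energy: the level is B3LYP-D3(BJ)/def2-SVP in the gas phase and the energies are given in electronic energy, unless something else is named; a barrier is counted from the separated molecules.

For the geometry's own level the calculation gives a barrier in electronic energy above the separated molecules at B3LYP-D3(BJ)/def2-SVP in the gas phase that comes to 1.2 kcal/mol.

What does the same functional yield with the dispersion term left out? With one basis set the result is a barrier in electronic energy above the separated molecules at B3LYP/6-31G(d)//B3LYP-D3(BJ)/def2-SVP in the gas phase that comes to 11.7 kcal/mol. With the other it is a barrier in electronic energy above the separated molecules at B3LYP/def2-SVP//B3LYP-D3(BJ)/def2-SVP in the gas phase that comes to 10.7 kcal/mol.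

And with the dispersion term kept but the basis set exchanged? On the same geometries the answer is a barrier in electronic energy above the separated molecules at B3LYP-D3(BJ)/6-31G(d)//B3LYP-D3(BJ)/def2-SVP in the gas phase that comes to 2.1 kcal/mol.

How does each of these stand against the geometry's own level? Taken in the same order, set against B3LYP-D3(BJ)/def2-SVP, B3LYP/6-31G(d)//B3LYP-D3(BJ)/def2-SVP raises the barrier, counted from the separated molecules, by 10.5 kcal/mol, both in electronic energy in the gas phase.

What is the share of the dispersion term by itself? Here at B3LYP-D3(BJ)/def2-SVP, in electronic energy, the D3(BJ) dispersion term lowers the barrier, counted from the separated molecules, by 9.6 kcal/mol.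

That leaves the exchange of basis set with the dispersion term retained: set against B3LYP-D3(BJ)/def2-SVP, B3LYP-D3(BJ)/6-31G(d)//B3LYP-D3(BJ)/def2-SVP moves the barrier, counted from the separated molecules, by 1.0 kcal/mol, which counts as about the same, both in electronic energy in the gas phase.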